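Two bonds carry this step, `CCCCC[S@@H+:1][Si-:2](C)C>>CCCCC[S:1][SiH:2](C)C`: Si2-H1 forms and S1-H1 breaks. As drawn, from left to right, this step is a shift of a hydrogen from sulfur to silicon in the Lewis adduct of a silylene with a single thiol molecule, the second half of the insertion into the S-H bond, computed in the gas phase.

I read the left side. S1 holds the pentyl chain, H1 and Si2, and it bears the formal plus charge. Si2 holds two methyl groups and bears the formal minus charge. Now the right side. S1 holds the pentyl chain and Si2. Si2 holds its two methyl groups, S1 and the former H1. Both formal charges are gone. H1 has to leave S1 and end up on Si2, and these two atoms are already neighbours. Si2-S1 is drawn single on both sides.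

That leaves me with a list of questions. How long are the two reacting bonds at the transition state? How far has each one come? Where does the saddle point lie between the two ends? Which atoms take up or give up charge? How high is the barrier, and where does the step end?

I take the lengths in path order. The reactant has an S1-H1 distance of 1.35 Å at the reactant end of the path. The transition state has 1.71 Å for Si2-H1 and 1.59 Å for S1-H1 at the transition state. The product has an Si2-H1 distance of 1.50 Å at the product end of the path.

Lengths alone leave me short of a measure of progress, so I turn to bond orders. The bond orders are of Wiberg's kind, in the IAO basis and the charges are IAO charges, at B3LYP-D3(BJ)/def2-SVP. The transition state carries a bond order of 0.49 for Si2-H1 at the transition state and a bond order of 0.47 for S1-H1. I want these as progress. Si2-H1 has made 54% of its change in bond order, and S1-H1 has made 53% of its change in bond order. I commit to the comparison now: at the transition state, Si2-H1 and S1-H1 are about equally far along. And the position on the path? The saddle point is central, and along the path the bonds change in one stage.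

What is the bond between the two heavy atoms doing meanwhile? The same structure has a bond order of 0.68 for Si2-S1 at the transition state.

Next, the charges, atom by atom, from the reactant to the saddle point. Silicon comes with a charge of 0.28 e on Si2 at the reactant end of the path, and then a charge of 0.50 e on Si2 at the transition state. Sulfur comes with a charge of 0.16 e on S1 at the reactant end of the path, and then a charge of -0.08 e on S1 at the transition state. The travelling hydrogen comes with a charge of 0.09 e on H1 at the reactant end of the path, and then a charge of 0.06 e on H1 at the transition state.

Now I need the height, and I fix my convention. Energies are given in free energy (harmonic, 1 atm) at ωB97M-V/def2-TZVP//B3LYP-D3(BJ)/def2-SVP in the gas phase and a barrier is counted from the minimum at the reactant end of the path, unless something else is named. The calculation puts the step at an 11.4 kcal/mol barrier at ωB97M-V/def2-TZVP//B3LYP-D3(BJ)/def2-SVP in the gas phase, in free energy (harmonic, 1 atm), above the minimum at the reactant end of the path.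

One question remains, the end point. The step closes with a -53.7 kcal/mol reaction energy at ωB97M-V/def2-TZVP//B3LYP-D3(BJ)/def2-SVP in the gas phase, in free energy (harmonic, 1 atm), between the minima at the two ends of the path.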